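A: Start with what the forecaster could see. It had the two drawn structures, `[NH2:6][C@@H:8]1[N-:9][O:4][CH:5]=[NH+:7]1` and `NC1NC=NO1`, the bonds that change, and the method. It had no number from the calculation.

B: And what do the drawings themselves say?

A: Both molecules are five-membered rings. In the starting ring N9 bears a formal negative charge and N7 a formal positive one. The amino nitrogen N6 hangs on C8. In the product it hangs on C5, and neither formal charge is left. C5-N6 forms, and N6-C8 breaks.

B: How did the forecaster get from there to a barrier?

A: The forecaster reasoned that C5 should be electrophilic and that the lone pair on N6 would attack it across the ring. It thought the anionic N9 would push on the breaking bond. The forecaster judged that cancelling the separated charges should make the step strongly downhill. From a downhill step with the nucleophile already close to its target, it expected an easy climb.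

B: And the look of the saddle point?

A: The forecaster pictured N6 bridging both carbons, and it expected an early transition state. The new bond should then be only partly made, and the old one should be only slightly stretched.

B: Then to the optimised geometry. What ring do the reacting atoms make?

A: A ring of four atoms. The saddle point has a single imaginary frequency of 551i cm-1. For the new bond the optimised structure has a C5-N6 distance of 2.15 Å at the transition state.

B: The verdict on that distance?

A: The forecast of 2.05 Å for C5-N6 came out 0.10 Å too short, which counts as a hit.

B: Now the bond that is given up.

A: It starts from an N6-C8 distance of 1.46 Å at the reactant end of the path, and the calculation finds an N6-C8 distance of 1.94 Å at the transition state. For this length, the forecast of 1.65 Å for N6-C8 came out 0.29 Å too short.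

B: Distances are one gauge. How far have the bonds come by bond order?

A: A convention is needed here: the bond orders are of Wiberg's kind, in the IAO basis and the charges are IAO charges, at B3LYP-D3(BJ)/def2-SVP. On that gauge C5-N6 stands at 33% of its change in bond order at the transition state, and N6-C8 stands at 53% of its change in bond order. On average the two forming and breaking bonds stand at 43% of their change in bond order.

B: Where does that put the saddle point along the path?

A: As to its position, the blind forecast that the transition state would be early does not hold: the transition state is central.

B: Does the path show any pause between the two bond changes?

A: Along the path the bonds change in one stage.

B: Then the energies. Counted how?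

A: By this convention: barriers are counted from the minimum at the reactant end of the path; unless something else is named they are given in electronic energy, in the gas phase, at M06-2X/def2-TZVP//B3LYP-D3(BJ)/def2-SVP. The two ends of the path are separated by a reaction energy of -41.5 kcal/mol in electronic energy between the minima at the two ends of the path at M06-2X/def2-TZVP//B3LYP-D3(BJ)/def2-SVP in the gas phase.

B: And the height of the climb?

A: The computed path passes over a 41.0 kcal/mol barrier in electronic energy above the minimum at the reactant end of the path at M06-2X/def2-TZVP//B3LYP-D3(BJ)/def2-SVP in the gas phase.

B: Set against what was proposed?

A: On the height, the blind forecast of 18.0 kcal/mol for the barrier in electronic energy above the minimum at the reactant end of the path at M06-2X/def2-TZVP//B3LYP-D3(BJ)/def2-SVP in the gas phase came out 23.0 kcal/mol too low.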